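Four atoms in a ring: that was the forecaster's first thought on seeing the structures. The forecaster reasoned that a ring of four reacting atoms should make such a reshuffling of single bonds costly. I keep that in mind and read the structures myself.

The reactant is `[H]/N=[C:4](\C)[CH2:7][NH:9][O:1]C`. I see an imine carbon, C4, carrying a methyl group and the methylene C7. C7 is bonded to N9. N9 carries a hydrogen and the methoxy oxygen O1. The products are `[NH:9]=[CH2:7]` and `[H]/N=[C:4](\C)[O:1]C`. I compare the two sides. C4-O1 forms. C7-C4 breaks. N9-O1 breaks. C7-N9 rises to a double bond. One molecule on the left, two on the right. The whole change is `[H]/N=[C:4](\C)[CH2:7][NH:9][O:1]C>>[NH:9]=[CH2:7].[H]/N=[C:4](\C)[O:1]C`.

Now the rest of the forecast. The forecaster argued that a weak nitrogen-oxygen bond would be traded for a strong carbon-oxygen bond. It reasoned that the imine nitrogen on C4 could steady positive character at C4 as the oxygen comes near. It thought that the lone pair on N9 could push toward C7 as the carbon-carbon bond gives way. The forecaster judged the carbon-carbon bond to be an ordinary one with nothing to activate it, so it expected these aids to leave the climb costly all the same. For the geometry, the forecaster pictured the new bond to oxygen as short of its final length but still long. It expected the nitrogen-oxygen bond, weak to begin with, to be stretched beyond its resting length. The forecaster assumed that making and breaking would stand at about the middle of their change, so it guessed a central transition state.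

That is the forecast. I turn to the calculation.

The RGD1 data set reports no path followed from this saddle point at a DFT level; it assigned the saddle point to this reaction with a trained classifier. The saddle point and the energies are the set's: electronic energies at B3LYP-D3/TZVP in the gas phase, each side as the set optimised it, each molecule on its own. Ours, at B3LYP-D3(BJ)/def2-SVP on the set's geometries, are the bond orders (Wiberg, IAO basis) and the IAO charges.

I take the new bond to oxygen as my opening question. The optimised saddle point has a C4-O1 distance of 1.72 Å at the transition state. On this length, the forecast of 1.98 Å for C4-O1 came out 0.26 Å too long. I move to the bond between nitrogen and oxygen. The same structure shows an N9-O1 distance of 1.93 Å. The forecast of 1.82 Å for N9-O1 came out 0.11 Å too short, which counts as a hit. The carbon-carbon bond completes the ring, with a C7-C4 distance of 1.72 Å.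

Lengths are one measure. How far has each bond come in bond order? I find C4-O1 with a bond order of 0.53 and N9-O1 with a bond order of 0.49. In shares of the change, C4-O1 stands at 50% of its change in bond order, and N9-O1 stands at 49% of its change in bond order. I note that C4-O1 and N9-O1 are about equally far along at the transition state. For the carbon-carbon bond, C7-C4 stands at 30% of its change in bond order at the transition state. I set it beside the nitrogen-oxygen bond: N9-O1 is further along than C7-C4 at the transition state. The fourth bond of the ring appears as C7-N9 with a bond order of 1.25 at the transition state. Over the whole set, on average the three forming and breaking bonds stand at 43% of their change in bond order. Where does that place the saddle point? The blind forecast that the transition state would be central holds: this is a central transition state.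

Now the energies. I take the two sides against each other, and the calculation finds a -20.1 kcal/mol reaction energy. The way back has a reverse barrier above the separate products that comes to 85.2 kcal/mol. What remains is the forward climb, computed as a 65.0 kcal/mol barrier above the reactant. As to that height, the blind forecast of 48.0 kcal/mol for the barrier came out 17.0 kcal/mol too low.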